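`C=CC[N+:2](=[CH2:3])[O-:9].CC[C:8]#[C:4]C`

The ring of reacting atoms at the saddle point has five members, N2, C3, C4, C8 and O9, in the reaction `C=CC[N+:2](=[CH2:3])[O-:9].CC[C:8]#[C:4]C>>C=CC[N:2]1[CH2:3][C:4](C)=[C:8](CC)[O:9]1`. Three of these atoms come from `C=CC[N+:2](=[CH2:3])[O-:9]`. In this molecule N2 stands at the centre, with a double bond to the methylene carbon C3 and a single bond to the terminal oxygen O9. N2 carries a formal positive charge and O9 a formal negative charge. The third substituent on N2 is an allyl group, attached through its methylene carbon, and its carbon-carbon double bond stands outside the list of bonds that change. C3 bears two hydrogens and O9 bears no further group. The other two ring atoms come from `CC[C:8]#[C:4]C`, an open-chain molecule with a carbon-carbon triple bond between C4 and C8. C4 bears a methyl group and C8 an ethyl group, so neither carbon of the triple bond carries a hydrogen. The step drawn here, read from left to right, is a 1,3-dipolar cycloaddition of a nitrone to an alkyne.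

The labels show how the two molecules are joined. Two bonds form. C3-C4 links the methylene carbon to the carbon bearing the methyl group, and O9-C8 links the oxygen to the carbon bearing the ethyl group. No bond is drawn as breaking. C3-N2 drops to a single bond, and C4-C8 drops from a triple to a double bond. N2-O9 is drawn as a single bond on both sides of the arrow. The formal charges on N2 and O9 are absent from the drawn product, `C=CC[N:2]1[CH2:3][C:4](C)=[C:8](CC)[O:9]1`, which is a neutral molecule with one five-membered ring. In that ring N2 is bonded to C3 and O9, and it keeps the allyl group as its third substituent. C3 is now a methylene group between N2 and C4. C4 keeps its methyl group, C8 keeps its ethyl group, and the double bond between them lies in the ring, with C8 attached to O9. The methyl group thus sits on the ring carbon next to C3, and the ethyl group on the ring carbon next to O9.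

How far a bond has come means the share that it has made of its change in Wiberg bond order between the path's two ends; energies are electronic, at B3LYP-D3(BJ)/def2-SVP, in the gas phase, counted from the complex of the two partners. 17.4 kcal/mol is the barrier, -39.7 kcal/mol the reaction energy. At the saddle point C3-C4 measures 2.18 Å (bond order 0.34) and O9-C8 measures 2.17 Å (bond order 0.28). 31%: so far, on the mean, the two forming bonds have come at the saddle point; over 223 steps of the class, computed alike, the median is 31%, and the middle eight tenths run from 28% to 33%: this step lies inside that span. These steps split at their median reaction energy, -43.3 kcal/mol: the more downhill half has its saddle points at a median of 29%, the other half at 32%: in this class the bonds have come less far at the saddle points of the more downhill steps; this step is of the less downhill half. Three classes computed alike, in the order of their median reaction energies, each with that median and with the median of how far the bonds have come at its saddle points: this step's own class, 223 steps: -43.3 kcal/mol, 31%; 97 steps of the kind a transfer of two hydrogens from an amine borane to a carbonyl group: -15.3 kcal/mol, 38%; 210 steps of the kind an electrocyclic ring opening of a cyclobutene: -9.5 kcal/mol, 45%. On a next step of this step's class allow for 3 points to either side of the class's median: eight of ten or more of its steps lie within that; less far the more downhill that next step is.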